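Seeing `C(/[CH:7]=[CH:6]/C(=O)C)CCOC[C@@H](CO)O.[CH:8]1=[CH:2][CH:4]=[CH:5]C1.C1CCCC(C1)NC(Nc1cc(C(F)(F)F)cc(c1)C(F)(F)F)=S>>[C@H:7]1([C@H:8]2C[C@H:5]([CH:4]=[CH:2]2)[C@H:6]1C(C)=O)CCCOC[C@H](O)CO.C1CCCCC1NC(Nc1cc(cc(c1)C(F)(F)F)C(F)(F)F)=S`, the forecaster pictured a concerted but uneven closure of the new ring.

As drawn, the step is a Diels-Alder reaction of an unsaturated carbonyl compound with a thiourea beside it.

On the drawing, C6 carries the acetyl group and C7 the chain with the diol, while C8 and C5 are the two ends of the diene. In the product C7-C8 and C6-C5 are new bonds, C6-C7, C8-C2 and C4-C5 are single bonds, and C2-C4 is the double bond. The thiourea stands unchanged on both sides. The forecaster saw the structures, the changing bonds, the method and what was asked, but no number.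

The forecaster reasoned that the two nitrogen-hydrogen groups of the thiourea should bind the ketone oxygen. That contact should pull electron density out of the enone and lower its acceptor orbital. The electron-poor aryl ring with its two trifluoromethyl groups should strengthen the effect, so the thiourea should bring the barrier down.

The forecaster expected the largest coefficient of the acceptor orbital on C7, so C7-C8 should run ahead of C6-C5. Polarisation of the ketone should increase that imbalance. The alkyl chain on C7 should pull the other way. The forecaster reasoned that it would hinder the approach of C8 and would donate a little electron density into the alkene. That should moderate the imbalance and raise the barrier. Even so, the forecaster expected C7-C8 to be clearly the shorter of the two new bonds at the transition state.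

For the energy, the forecaster pictured diene, enone and catalyst in contact in the gas phase. That assembly should be a fairly deep reference. Cyclopentadiene should be highly reactive, and a beta-substituted enone should be only a moderate partner. The flexible diol chain should stabilise both the reactants and the transition state, and the two effects should roughly cancel. The forecaster judged the alkyl penalty against the catalyst's activation to reach its figure for the barrier.

In what follows, barriers are counted from the minimum at the start of the path, in gas-phase electronic energy; at the start of the path the molecules form a single complex. Energies and structures were produced by a neural network potential named OrbMol v2. The potential mimics ωB97M-V/def2-TZVPD. A small network trained on similar steps at the potential's target DFT level corrected geometries and energies alike.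

The calculation arrives at a barrier of 17.9 kcal/mol. The blind guess of 15.0 kcal/mol for the barrier was 2.9 kcal/mol too low. The step as drawn carries a -22.2 kcal/mol reaction energy from start to end of the path, with the products still together as one complex. The barrier is counted from a single conformer and arrangement of the partners, and a lower one is not ruled out.

Now the bonds themselves. The bond orders are of Wiberg's kind, from GFN2-xTB. The two new bonds appear as C7-C8 with a bond order of 0.39 at the saddle and C6-C5 with a bond order of 0.21. The alkene bond of the substrate appears as C6-C7 with a bond order of 1.43. The diene ring holds C8-C2 with a bond order of 1.42, C2-C4 with a bond order of 1.38 and C4-C5 with a bond order of 1.52.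

The finished ring system has C7-C8 of length 1.56 Å at the product end and C6-C5 at 1.58 Å at the product end. One new bond appears in the saddle-point geometry as C7-C8 at 2.08 Å at the transition state. The guess of 2.10 Å for C7-C8 turned out 0.02 Å too long. The other appears as C6-C5 at 2.42 Å at the transition state. The guess of 2.55 Å for C6-C5 proved 0.13 Å too long. The drawing leaves out a hydrogen bond from a hydrogen on nitrogen of the aryl cyclohexyl thiourea to a carbonyl oxygen, present at all three points. A hydrogen bond that is not drawn joins another hydrogen on nitrogen of the aryl cyclohexyl thiourea to a carbonyl oxygen at all three points. The carbonyl group on the alkene lies away from the diene (exo), and the other approach is not told here.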